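How close can a forecast made from the drawing alone come to the barrier and the transition state of this step?

Begin with what the forecaster could see, and what not. The forecaster saw the structures, the bonds that change, the level and the medium, and it saw no number of the calculation. You can look at the same drawing: `[BH3-:6][NH3+:8].C[C:1](C)=[N:3]c1ccc(C#N)cc1>>[BH2:6][NH2:8].C[CH:1](C)[NH:3]c1ccc(C#N)cc1`. The step drawn here, read from left to right, is a transfer of two hydrogens from an amine borane to an imine. Partner A is `[BH3-:6][NH3+:8]`, which bears B6, H8, N8 and H6, and partner B is `C[C:1](C)=[N:3]c1ccc(C#N)cc1`, which bears C1 and N3.

Read the drawing slowly. In partner A, H6 is bonded to B6, H8 is bonded to N8, and B6 and N8 are bonded to each other. In partner B, C1 carries two methyl groups and a double bond to N3, and N3 carries a benzene ring with a cyano group at the para position. Two bonds form, H8-N3 and H6-C1, and two break, H8-N8 and B6-H6. C1-N3 drops to a single bond.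

The forecaster pictured H6 going to C1 as a hydride and H8 going to N3 as a proton in one concerted event. The forecaster reasoned that the two methyl groups on C1 would raise the barrier. The cyano group should make C1 more electrophilic and lower the barrier. The forecaster argued that the same group would make N3 less basic, so that H8-N3 should be somewhat less developed than H6-C1. Two molecules would also have to come together in a cyclic arrangement, and that should add an entropic cost to the free-energy barrier. From these pulls the forecaster concluded that the saddle point would stand midway between reactants and products. It guessed a figure for the barrier and a length for each of the two forming bonds.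

Now the calculation, beginning with the height of the climb. Energies are given in free energy (low modes after Grimme, 1 atm) at ωB97M-V/def2-TZVP//B3LYP-D3(BJ)/def2-SVP in the gas phase, unless something else is named, and a barrier is counted from the separated molecules. Keeping the structures of the saddle point and of the minima on both sides as B3LYP-D3(BJ)/def2-SVP gave them, the barrier in free energy (low modes after Grimme, 1 atm) above the separated molecules in the gas phase is 17.8 kcal/mol at B3LYP-D3(BJ)/def2-SVP, 19.6 kcal/mol at PBE0-D3(BJ)/def2-TZVP, 23.6 kcal/mol at ωB97X-D/6-311+G(d,p), 20.1 kcal/mol at ωB97X-D/def2-SVP and 26.3 kcal/mol at ωB97M-V/def2-TZVP. The blind forecast of 25.0 kcal/mol for the barrier in free energy (low modes after Grimme, 1 atm) above the separated molecules at ωB97M-V/def2-TZVP//B3LYP-D3(BJ)/def2-SVP in the gas phase came out 1.3 kcal/mol too low, which counts as a hit. Across the whole step, the calculation arrives at a reaction energy in free energy (low modes after Grimme, 1 atm) between the separate, relaxed molecules of the two sides at ωB97M-V/def2-TZVP//B3LYP-D3(BJ)/def2-SVP in the gas phase that comes to -26.9 kcal/mol.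

How does the electronic barrier divide between the partners? The 25.9 kcal/mol of electronic energy to distort partner A, the 12.6 kcal/mol of electronic energy to distort partner B and the electronic interaction energy of -32.3 kcal/mol between them add up to the barrier of 6.2 kcal/mol in electronic energy above the separated molecules at B3LYP-D3(BJ)/def2-SVP in the gas phase. Put side by side, the electronic distortion energy of partner B at B3LYP-D3(BJ)/def2-SVP in the gas phase, 12.6 kcal/mol, is smaller than that of partner A, 25.9 kcal/mol. The frontier orbitals come next: the gap from the HOMO of partner A to the LUMO of partner B at B3LYP-D3(BJ)/def2-SVP, 6.0 eV, is smaller than the gap from the HOMO of partner B to the LUMO of partner A at B3LYP-D3(BJ)/def2-SVP, 6.5 eV.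

Now the geometry. Take H8-N3, the bond forming on the nitrogen of partner B. The optimised structure has H8-N3 at 1.37 Å at the transition state. The forecast of 1.55 Å for H8-N3 came out 0.18 Å too long. For the new bond on the carbon, the calculation places H6-C1 at 1.50 Å. The forecast of 1.50 Å for H6-C1 came out exactly right, which counts as a hit. The two breaking bonds start from H8-N8 at 1.04 Å at the reactant end of the path and B6-H6 at 1.23 Å. At the transition state they stand at H8-N8 at 1.22 Å at the transition state and B6-H6 at 1.34 Å.

The bond orders are of Wiberg's kind, in the IAO basis and the charges are IAO charges, at B3LYP-D3(BJ)/def2-SVP. How far along are the bonds at the transition state? As for the course of the path, the path runs in one stage. Charge passes between the partners: partner A has given up 0.12 e of charge at the transition state, and partner B has taken up 0.12 e of charge at the transition state. The forming pair shows H8-N3 with a bond order of 0.38 at the transition state and H6-C1 with a bond order of 0.34. The breaking pair shows H8-N8 with a bond order of 0.53 and B6-H6 with a bond order of 0.58. On average the four forming and breaking bonds stand at 37% of their change in bond order, and H8-N3, H6-C1, H8-N8 and B6-H6 are about equally far along at the transition state. The blind forecast that the transition state would be central does not hold: the saddle point is early.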